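`COC/[CH:6]=[O+:5]/[BH3-:7]`

The question: which bonds change in this step, what do two kinds of calculation give for its barrier, and what should be allowed on a next step of its class? The carbonyl carbon C6 carries one hydrogen and a methoxymethyl group, the carbonyl oxygen O5 carries the boron atom B7, and B7 carries three hydrogens, H7 among them. The step as drawn is `COC/[CH:6]=[O+:5]/[BH3-:7]>>COC[CH2:6][O:5][BH2:7]`. As drawn, from left to right, this step is a hydride shift from boron to carbon in the Lewis adduct of a borane and a carbonyl compound. The reactant is a single molecule, an aldehyde whose oxygen is bound to a borane. O5 bears a formal positive charge and B7 a formal negative charge, and O5 stands between the two other reacting heavy atoms, double-bonded to C6 and single-bonded to B7. The methoxymethyl group consists of a methylene carbon on C6, an ether oxygen and a methyl group. None of its atoms carries a label, and none of its bonds changes in this step. The hydrogen H7 travels from B7 to C6, two atoms that are each joined to O5 and not to each other. The H7-C6 bond forms. The B7-H7 bond breaks. The C6-O5 bond drops to a single bond. B7-O5 is drawn as a single bond on both sides of the arrow. In the product, which carries no formal charges, C6 is a methylene carbon with two hydrogens, the former H7 one of them, O5 is a neutral oxygen between C6 and B7, and B7 is a neutral boron bearing two hydrogens. On geometries from B3LYP-D3(BJ)/def2-SVP throughout: electronic energies in the gas phase, with barriers from the reactant at its lowest located minimum. Between M06-2X/def2-TZVP and ωB97M-V/def2-TZVP this step's barrier moves by -0.1 kcal/mol: from 13.2 kcal/mol to 13.1 kcal/mol. The class's own record, 120 steps computed alike: a median move of 0.0 kcal/mol, eight of ten from -0.3 kcal/mol to +0.4 kcal/mol: this step lies inside that span. A small median move, 0.0 kcal/mol: what counts on a next step of this class computed alike is the allowance, 0.4 kcal/mol around the barrier at M06-2X/def2-TZVP with the median added: it held in eight of ten or more of these steps. On this step itself 13.2 kcal/mol with the median added gives 13.2 kcal/mol, 0.1 kcal/mol from the 13.1 kcal/mol at ωB97M-V/def2-TZVP: within that allowance; without the median added the miss is 0.1 kcal/mol; this step is itself among the 120 steps counted.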